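Let us put the reactant on the board, `[H]/[N:1]=[C:5](C)\[C:3](O)=[CH:9]/N`, and read the groups off it. N1 is an imine nitrogen: it carries one hydrogen and is doubly bonded to C5. C5 bears a methyl group and is singly bonded to C3. C3 bears a hydroxyl group and is doubly bonded to C9. C9 carries one hydrogen and an amino group. So the reacting atoms make a chain of four, N1, C5, C3, C9, with a double bond at each end and a single bond in the middle.

Now the product, `C[C@:5]12[NH:1][C@@:3]1(O)[C@H:9]2N`. Here C5 is bonded to C9 and C3 is bonded to N1, while the link between C5 and C3 is still there. So we get two three-membered rings that share this middle link, one holding the nitrogen and one made of carbon alone. Two bonds form: C5-C9 forms, and C3-N1 forms. C5-N1 drops to a single bond, and C3-C9 drops to a single bond. The methyl, hydroxyl and amino groups stay where they were. At the saddle point the reacting atoms form a ring of four atoms.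

What do we want to know? Where on the path does the transition state lie? How far has each of the two new bonds come there? How high is the climb?

Two conventions, so that the numbers mean something. For the energies, unless something else is named, an energy here is an electronic energy at B3LYP-D3(BJ)/def2-SVP in the gas phase, and a barrier is counted from the minimum at the reactant end of the path. For the bonds, by bond order is meant the Wiberg bond order in the IAO basis, by charge the IAO charge.

We walk from the reactant end. Where do the two pairs of atoms stand at the start of the stretch, and what is the energy there? In the calculation, at 1% of the stretch of the path in which the bonds change the electronic energy at B3LYP-D3(BJ)/def2-SVP in the gas phase is 38.3 kcal/mol above the minimum at the reactant end of the path, with C5-C9 at 2.18 Å (bond order 0.08), C3-N1 at 2.31 Å (0.08).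

Next we look near the top, again at the two new contacts across the chain. As computed, at 50% of that stretch the energy is 85.9 kcal/mol, with C5-C9 at 1.70 Å (bond order 0.71), C3-N1 at 2.13 Å (0.51).

Where is the saddle point itself? On this scale the transition state lies at 46% of the stretch of the path in which the bonds change, and judged by how far the bond changes have come, the transition state is central. Which of the two new bonds has come further there? The bond orders say that C5-C9 is further along than C3-N1 at the transition state. Does anything interrupt the walk between the two ends? We find that the path runs in one stage.

That leaves the height. The path's own top corresponds to a barrier in electronic energy above the minimum at the reactant end of the path at B3LYP-D3(BJ)/def2-SVP in the gas phase that comes to 86.2 kcal/mol. On the same geometries, the second level yields a barrier in electronic energy above the minimum at the reactant end of the path at ωB97M-V/def2-TZVP//B3LYP-D3(BJ)/def2-SVP in the gas phase that comes to 87.0 kcal/mol.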